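Which bonds have to change in `C[C:1]1=[C:3](c2cccc(F)c2)[CH2:4][C:2](=[O:8])[CH2:6]1>>C[C:1]([C:3](c1cccc(F)c1)=[CH2:4])=[CH2:6].[C-:2]#[O+:8]`? C4-C2 and C6-C2 break, and the carbonyl carbon C2 leaves with O8. C4-C3 and C1-C6 each rise to a double bond, C3-C1 drops to a single bond, and C2-O8, drawn double in the ketone, is drawn triple in `[C-:2]#[O+:8]`. The reactant is a five-membered ring of C1, C3, C4, C2 and C6, with a methyl group on C1 and a fluorophenyl group on C3. C4-C2 and C6-C2 both lie in that ring, so the ring opens, and C4 and C6 end as the two methylene ends of the open chain.

The step drawn here, read from left to right, is a cheletropic loss of carbon monoxide from a cyclic ketone to a diene.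

What has to be known now? How high is the saddle point, how far apart do the two sides lie, and how much do those numbers depend on the level of theory? The saddle point and the minima on both sides were optimised at B3LYP-D3(BJ)/def2-SVP; every other level here is a single point on those structures. Barriers are counted from the reactant at its lowest located minimum; unless something else is named they are given in electronic energy, in the gas phase, at B3LYP-D3(BJ)/def2-SVP.

What, then, does the level of the geometry say about the saddle point? The calculation gives a barrier of 56.1 kcal/mol in electronic energy above the reactant at its lowest located minimum at B3LYP-D3(BJ)/def2-SVP in the gas phase. And the two sides, taken as separate molecules? Between them stands a reaction energy of 32.8 kcal/mol in electronic energy between the separate, relaxed molecules of the two sides at B3LYP-D3(BJ)/def2-SVP in the gas phase.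

Can one number at one level be trusted on its own? Take B3LYP-D3(BJ)/6-31G(d) next. On the same structures, the saddle point comes out with a barrier of 54.3 kcal/mol in electronic energy above the reactant at its lowest located minimum at B3LYP-D3(BJ)/6-31G(d)//B3LYP-D3(BJ)/def2-SVP in the gas phase. The two sides are separated by a reaction energy of 32.4 kcal/mol in electronic energy between the separate, relaxed molecules of the two sides at B3LYP-D3(BJ)/6-31G(d)//B3LYP-D3(BJ)/def2-SVP in the gas phase. How large is the shift in the barrier? In electronic energy in the gas phase, the change from B3LYP-D3(BJ)/def2-SVP to B3LYP-D3(BJ)/6-31G(d)//B3LYP-D3(BJ)/def2-SVP lowers the barrier, counted from the reactant at its lowest located minimum, by 1.8 kcal/mol.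

The same questions remain for one further single point on those structures. For the saddle point, this single point yields a barrier of 52.4 kcal/mol in electronic energy above the reactant at its lowest located minimum at B3LYP-D3(BJ)/def2-TZVP//B3LYP-D3(BJ)/def2-SVP in the gas phase. The two sides now stand at a reaction energy of 26.2 kcal/mol in electronic energy between the separate, relaxed molecules of the two sides at B3LYP-D3(BJ)/def2-TZVP//B3LYP-D3(BJ)/def2-SVP in the gas phase. And the shift against the geometry's own level? In electronic energy in the gas phase, the change from B3LYP-D3(BJ)/def2-SVP to B3LYP-D3(BJ)/def2-TZVP//B3LYP-D3(BJ)/def2-SVP lowers the barrier, counted from the reactant at its lowest located minimum, by 3.6 kcal/mol.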